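The bonds to be made and broken are read from the atom labels of the reaction `[CH:4]#[N+:9][CH2-:8].CO/[CH:7]=[CH:6]/C#N>>CO[C@H:7]1[CH:4]=[N:9][CH2:8][C@@H:6]1C#N`. The step drawn here, read from left to right, is a 1,3-dipolar cycloaddition of a nitrile ylide to an alkene. The ylide `[CH:4]#[N+:9][CH2-:8]` is a chain of three atoms: C4 carries one hydrogen and a triple bond to N9, which bears the formal positive charge, and N9 is joined to C8, a methylene end with the formal negative charge. The alkene `CO/[CH:7]=[CH:6]/C#N` has its double bond between C7 and C6; C7 carries a methoxy group and one hydrogen, C6 a cyano group and one hydrogen. Two bonds form, C4-C7 and C8-C6, and none breaks. The C7-C6 double bond drops to a single bond. The product `CO[C@H:7]1[CH:4]=[N:9][CH2:8][C@@H:6]1C#N` is a neutral five-membered ring with one nitrogen atom. In it, C4 and N9 are joined by a double bond, and C7 and C6 are drawn as stereocentres. The energies are electronic, in the gas phase; the geometries come from B3LYP-D3(BJ)/def2-SVP and stay the same at both levels; each reaction energy is taken between the separate, relaxed molecules of the two sides. For this step the calculation gives a reaction energy of -60.2 kcal/mol at B3LYP-D3(BJ)/def2-SVP and of -68.6 kcal/mol at ωB97M-V/def2-TZVP; the shift is -8.4 kcal/mol. Among the 262 steps counted for this class, the median shift is -6.6 kcal/mol, with eight of ten between -7.9 kcal/mol and -5.8 kcal/mol; among those counted, this step lies under that span. On a further step of the class, the class's rule gives that step's reaction energy at ωB97M-V/def2-TZVP as the one at B3LYP-D3(BJ)/def2-SVP less 6.6 kcal/mol, give or take 1.3 kcal/mol, that span's farthest reach from its median; the margin tells how well the one level can stand in for the other in this class, not how accurate either is. Applied to this step, the rule turns -60.2 kcal/mol into -66.8 kcal/mol (less 6.6 kcal/mol), against -68.6 kcal/mol at ωB97M-V/def2-TZVP, 1.8 kcal/mol away, outside the margin.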